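The question is which bonds are new, which are gone, and what sits at the reacting atoms when the open chain on the left becomes the ring on the right. On the left stands `C[C:5](/[CH:4]=[N:9]/c1ccc(-c2ccco2)cc1)=[N+:6]=[N-:7]`, where C5 carries a methyl group, C4 a single hydrogen, and N9 a benzene ring that bears, para to N9, a furan ring joined through the carbon next to its oxygen. On the right stands `C[c:5]1[cH:4][n:9](-c2ccc(-c3ccco3)cc2)[n:7][n:6]1`. The step drawn here, read from left to right, is a ring closure of an alpha-diazoimine to a 1,2,3-triazole.

In the reactant the reacting atoms form an open chain of five: N7, N6, C5, C4, N9. N7 is the terminal nitrogen of the diazo group, drawn with a formal negative charge, and N6 is the inner nitrogen, drawn with a formal positive charge and double-bonded to C5. C4 is double-bonded to N9, the imine nitrogen. The one new bond on the product side is N9-N7, which joins the two ends of the chain into a five-membered ring. No bond between these five atoms is gone. N9 now has three bonded neighbours: C4, N7 and a carbon of the benzene ring. N7 stands in the middle of a row of three ring nitrogens, between N6 and N9. With the ring written in alternating single and double bonds, N9-C4 and C5-N6 drop to single bonds and C4-C5 rises to a double bond. The product is drawn with no formal charge on any atom.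

Reaction energies are differences between the minima at the two ends of the path; both levels are run on one set of geometries, from B3LYP-D3(BJ)/def2-SVP; the comparison is of electronic energies in the gas phase. The reaction energy of this step is -20.9 kcal/mol at B3LYP-D3(BJ)/def2-SVP, -26.1 kcal/mol at ωB97M-V/def2-TZVP; the shift is -5.2 kcal/mol. Among the 38 steps counted for this class, the same change of level shifts the reaction energy by -5.1 kcal/mol in the median, by -5.4 kcal/mol to -4.7 kcal/mol in eight of ten; this step is among those counted and lies inside that span. For a further step in this class, the reaction energy at ωB97M-V/def2-TZVP is estimated as the one at B3LYP-D3(BJ)/def2-SVP less 5.1 kcal/mol; the margin is 0.4 kcal/mol (how far the span above reaches from its median); the margin is on the shift between the two levels alone, not on how accurate either level is. For this step the rule yields -20.9 kcal/mol less 5.1 kcal/mol, that is -26.0 kcal/mol; the calculation at ωB97M-V/def2-TZVP has -26.1 kcal/mol, a gap of 0.1 kcal/mol, inside the margin.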